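Groups at the reacting atoms, straight off the drawing of `COC(=O)[c:6]1[n:11][n:8][cH:5][n:10][n:9]1.C[C:1]#[CH:3]>>COC(=O)[C@@:6]12[N:11]=[N:8][C@@H:5]([N:10]=[N:9]1)[CH:3]=[C:1]2C`: C6 carries the methyl ester group, C5 carries a hydrogen, C1 carries a methyl group and C3 carries a hydrogen. As drawn, from left to right, this step is a Diels-Alder reaction of an azine with an alkyne. The azine is a six-membered ring of two carbons and four nitrogens, with N9 and N11 bonded to C6, N8 and N10 bonded to C5, and the two carbons opposite each other across the ring. The alkyne is propyne, its triple bond running between C1 and C3. Two bonds form: C6-C1, joining the methyl-bearing alkyne carbon to the ester-bearing ring carbon, and C5-C3, joining the two hydrogen-bearing carbons. C1-C3 drops to a double bond. C6-N9, C6-N11, C5-N10 and C5-N8 each drop to a single bond, while N9-N10 and N11-N8 each rise to a double bond. New in the product is a bicycle: C6 and C5 are now saturated bridgeheads, linked by three two-atom bridges, namely N11-N8, N9-N10 and C1-C3. On geometries from B3LYP-D3(BJ)/def2-SVP throughout: electronic energies in the gas phase, with barriers from the separated molecules. From B3LYP-D3(BJ)/def2-SVP to ωB97M-V/def2-TZVP this step's barrier goes from 9.9 kcal/mol to 15.1 kcal/mol: by +5.2 kcal/mol. The moves of 182 steps computed alike in its class have the median +4.5 kcal/mol; between +3.6 kcal/mol and +5.9 kcal/mol fall eight of ten moves: this step lies inside that span. For a next step computed alike expect the barrier at ωB97M-V/def2-TZVP within 1.4 kcal/mol of its barrier at B3LYP-D3(BJ)/def2-SVP plus the class's median: for eight of ten or more of the counted steps the allowance was enough. By themselves this step's two barriers differ by 5.2 kcal/mol; after the median is added the sum, 14.4 kcal/mol, stands 0.7 kcal/mol away, within the allowance. The 182 steps counted include this step.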